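Exam question: trace the step `CO[C@@H:2]([CH:5]=[CH2:7])[C@@H:3](C(F)(F)F)[CH:6]=[CH2:4]>>CO/[CH:2]=[CH:5]\[CH2:7][CH2:4]/[CH:6]=[CH:3]\C(F)(F)F` along its path from the reactant end to the product end, and state where its transition state lies and how high its barrier stands.

The ring of atoms in which the bonds change has six members: C7, C5, C2, C3, C6 and C4, and the bond that forms joins C4 to C7. In the reactant, C2 carries the methoxy group and is bonded to C5, and C5 is doubly bonded to the methylene end C7. On the other side, C3 carries the trifluoromethyl group and is bonded to C6, and C6 is doubly bonded to the methylene end C4. C2 and C3 are joined by a single bond, and that bond is the one link between these two halves.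

As drawn, from left to right, this step is a Cope rearrangement.

Comparing the two sides of the drawing, C7-C4 forms and C2-C3 breaks. C5-C2 rises to a double bond and C3-C6 rises to a double bond, while C7-C5 drops to a single bond and C6-C4 drops to a single bond. The product is an open chain: the methoxy group on C2, then C5, C7, C4 and C6, and the trifluoromethyl group on C3.

Now the path itself, from the reactant end towards the product end. Energies are given in electronic energy at B3LYP-D3(BJ)/def2-SVP in the gas phase and a barrier is counted from the minimum at the reactant end of the path, unless something else is named. By bond order is meant the Wiberg bond order in the IAO basis.

Take C7, C4, C2 and C3: 24% into the stretch of the path in which the bonds change, the electronic energy at B3LYP-D3(BJ)/def2-SVP in the gas phase stands at 18.3 kcal/mol above the minimum at the reactant end of the path; C7-C4 is 2.49 Å long (bond order 0.11), C2-C3 is 1.83 Å long (0.75). C7 and C4 are the two methylene ends in the ring; C2 and C3 are the atoms that carry the two substituents.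

Where does the transition state lie? The transition state comes at 52% of the stretch of the path in which the bonds change. Judged by how far the bond changes have come at the transition state, 48% on average (under 40% early, over 60% late), the transition state is central; the per cent of the stretch says where it lies on the way, which is another measure. Along the path the bonds change in one stage. The six atoms of the ring stand as a chair at this saddle point.

Turn again to C7-C4 and C2-C3: 52% into the stretch of the path in which the bonds change, the electronic energy at B3LYP-D3(BJ)/def2-SVP in the gas phase stands at 27.2 kcal/mol above the minimum at the reactant end of the path; C7-C4 is 2.21 Å long (bond order 0.38), C2-C3 is 2.16 Å long (0.40). From the point at 52% of that stretch the energy has 33.2 kcal/mol yet to fall to the minimum at the product end of the path. The computed step has a reaction energy of -6.0 kcal/mol at B3LYP-D3(BJ)/def2-SVP in the gas phase, in electronic energy, between the minima at the two ends of the path.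

How high is the barrier of the step? The calculation gives a barrier of 27.2 kcal/mol at B3LYP-D3(BJ)/def2-SVP in the gas phase, in electronic energy, above the minimum at the reactant end of the path, and beside it stands a barrier of 34.5 kcal/mol at ωB97M-V/def2-TZVP//B3LYP-D3(BJ)/def2-SVP in the gas phase, in electronic energy, above the minimum at the reactant end of the path.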